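The reactant end of the path holds two molecules. One of them, `C1C[C:5](=[O+:4][O-:6])C1`, has a ring of four carbon atoms. Its ring atom C5 is double-bonded to O4, which bears the formal positive charge, and O4 is bonded to the terminal oxygen O6, which bears the formal negative charge. The other, `Fc1c(F)c(F)c(C[SH:1])c(F)c1F`, has a benzene ring with five fluorine substituents and one methylene group. The methylene carbon carries S1, and S1 carries H1. The step as drawn is `C1C[C:5](=[O+:4][O-:6])C1.Fc1c(F)c(F)c(C[SH:1])c(F)c1F>>Fc1c(F)c(F)c(C[S:1][C:5]2([O:4][OH:6])CCC2)c(F)c1F`. The step drawn here, read from left to right, is an addition of the S-H bond of a single thiol molecule across a carbonyl oxide, computed in the gas phase.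

Between the two sides of the drawing, C5-S1 forms, O6-H1 forms and S1-H1 breaks. C5-O4 drops to a single bond, and both formal charges are gone. In the drawn product C5 carries S1, O4 and two ring carbons, and the chain of two oxygens ends in H1. S1 is common to C5-S1 and S1-H1, and H1 is common to S1-H1 and O6-H1. No bond of the fluorinated ring changes in the drawing.

Two conventions apply to the numbers from here on. Unless the sentence names something else, read every energy as electronic energy at B3LYP-D3(BJ)/def2-SVP in the gas phase and every barrier as measured from the complex of the two partners. In the same way, by bond order is meant the Wiberg bond order in the IAO basis.

Where on the path does the transition state lie? The transition state comes at 23% of the stretch of the path in which the bonds change. How far have the three drawn bonds changed by that point? The three forming and breaking bonds have made 23% of their change in bond order at the transition state, on average: by that measure (under 40% early, over 60% late) it is early; where it lies on the way, in per cent of the stretch, is another measure. How does S1-H1 compare with its two neighbours at the transition state? At the transition state, O6-H1 and S1-H1 are about equally far along. At the transition state, S1-H1 and C5-S1 are about equally far along. How high does the climb go? The calculation gives a 2.3 kcal/mol barrier at B3LYP-D3(BJ)/def2-SVP in the gas phase, in electronic energy, above the complex of the two partners. Beside it stands a 4.2 kcal/mol barrier at ωB97M-V/def2-TZVP//B3LYP-D3(BJ)/def2-SVP in the gas phase, in electronic energy, above the complex of the two partners.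

Attention turns to the bonds among C5, S1, O6 and H1: once 24% of the stretch of the path in which the bonds change lies behind, the electronic energy at B3LYP-D3(BJ)/def2-SVP in the gas phase has come to 2.4 kcal/mol above the complex of the two partners; C5-S1 measures 2.72 Å (bond order 0.23), O6-H1 measures 1.43 Å (0.29), S1-H1 measures 1.52 Å (0.66). Do O6-H1 and S1-H1 change in turn or as a pair? Along the path O6-H1 and S1-H1 change together. Along the path the bonds change in one stage. Where along the stretch does each reach the midpoint of its change? O6-H1 reaches half of its change at 29% of the stretch of the path in which the bonds change, and S1-H1 reaches half of its change at 30% of that stretch. And C5-S1? C5-S1 reaches half of its change at 39% of that stretch.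

Then the eye returns to C5-S1, O6-H1 and S1-H1: once 96% of the stretch of the path in which the bonds change lies behind, the electronic energy at B3LYP-D3(BJ)/def2-SVP in the gas phase has come to 25.0 kcal/mol below the complex of the two partners; C5-S1 measures 2.00 Å (bond order 0.87), O6-H1 measures 0.99 Å (0.78), S1-H1 measures 2.22 Å (0.10). The point at 96% of that stretch is not the path's end: its energy stands 8.3 kcal/mol above the minimum at the product end of the path. The step carries a -33.3 kcal/mol reaction energy at B3LYP-D3(BJ)/def2-SVP in the gas phase, in electronic energy, between the minima at the two ends of the path.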